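Let us read the drawing before anything else. In the pyrone `O=c1o[cH:6][c:7](C(F)(F)F)[cH:9][cH:8]1`, C6 carries the ring oxygen, the trifluoromethyl group sits on C7 next door, and C8 is bonded to the carbonyl carbon. In the alkyne `CS[C:3]#[CH:2]`, the methylthio group sits on C3, and C2 carries a hydrogen. The whole step goes up on the board as `O=c1o[cH:6][c:7](C(F)(F)F)[cH:9][cH:8]1.CS[C:3]#[CH:2]>>CS[C:3]1=[CH:2][C@@H:6]2OC(=O)[C@H:8]1[CH:9]=[C:7]2C(F)(F)F`. As drawn, from left to right, this step is a Diels-Alder reaction of a 2-pyrone with an alkyne. Two bonds form, C8-C3 and C6-C2, while the ring oxygen and the carbonyl carbon stay on as a bridge between C6 and C8.

Now we ask what one would expect from these structures. The forecaster reasoned that the lactone carbonyl and the trifluoromethyl group would make the pyrone a good acceptor. It reasoned that the methylthio group would turn C2 into the nucleophilic end of the alkyne. This matching should bring the barrier below that of an unactivated pyrone with an unactivated alkyne. The forecaster thought that the lost pyrone delocalization and the strong bending of the alkyne would hold the barrier up. For the reaction energy, the forecaster argued that trading pi bonds for two new sigma bonds would be strongly favourable. The lost delocalization and the bridged ring should take back part of that gain, and the forecaster expected a clearly exothermic step.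

Before we write energies, we fix a convention: unless something else is named, an energy here is an electronic energy at ωB97M-V/def2-TZVP on geometries from B3LYP-D3(BJ)/def2-SVP in the gas phase, and a barrier is counted from the separated molecules. The calculation gives a barrier in electronic energy above the separated molecules at ωB97M-V/def2-TZVP//B3LYP-D3(BJ)/def2-SVP in the gas phase that comes to 22.1 kcal/mol. The blind forecast of 23.0 kcal/mol for the barrier in electronic energy above the separated molecules at ωB97M-V/def2-TZVP//B3LYP-D3(BJ)/def2-SVP in the gas phase was 0.9 kcal/mol too high, which counts as a hit.

Where else can we start the count? The two partners also form a complex, a minimum at the reactant end of the path. From that minimum we have a barrier in electronic energy above the complex of the two partners at ωB97M-V/def2-TZVP//B3LYP-D3(BJ)/def2-SVP in the gas phase that comes to 28.2 kcal/mol. Counted from the complex of the two partners the barrier in electronic energy at B3LYP-D3(BJ)/def2-SVP in the gas phase is 8.8 kcal/mol higher than counted from the separated molecules. One caution: in a basis of this size each partner borrows the other's basis functions once the two are close, which lowers the complex and the transition state by a few kcal/mol against the separated molecules (basis-set superposition).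

Next we keep the geometries and change the method. The barrier in electronic energy above the separated molecules in the gas phase, always with the saddle point and the minima on both sides as optimised at B3LYP-D3(BJ)/def2-SVP, comes to 14.0 kcal/mol at B3LYP-D3(BJ)/def2-SVP, 12.7 kcal/mol at B3LYP-D3(BJ)/6-31G(d), 11.9 kcal/mol at PBE0-D3(BJ)/def2-SVP, 14.3 kcal/mol at PBE0-D3(BJ)/def2-TZVP and 22.1 kcal/mol at ωB97M-V/def2-TZVP. Let us go through these one at a time. In electronic energy in the gas phase, the change from B3LYP-D3(BJ)/def2-SVP to B3LYP-D3(BJ)/6-31G(d)//B3LYP-D3(BJ)/def2-SVP lowers the barrier, counted from the separated molecules, by 1.3 kcal/mol. Next, in electronic energy in the gas phase, the change from B3LYP-D3(BJ)/def2-SVP to PBE0-D3(BJ)/def2-SVP//B3LYP-D3(BJ)/def2-SVP lowers the barrier, counted from the separated molecules, by 2.1 kcal/mol. And in electronic energy in the gas phase, the change from B3LYP-D3(BJ)/def2-SVP to PBE0-D3(BJ)/def2-TZVP//B3LYP-D3(BJ)/def2-SVP moves the barrier, counted from the separated molecules, by 0.3 kcal/mol, which counts as about the same.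

Continuum solvent comes last on the board. We begin with acetonitrile: going from the gas phase to a conductor-like polarizable continuum model of acetonitrile at B3LYP-D3(BJ)/def2-SVP, in electronic energy, moves the barrier, counted from the separated molecules, by 0.2 kcal/mol, which counts as about the same, and going from the gas phase to the SMD (solvation model based on density) continuum model of acetonitrile at B3LYP-D3(BJ)/def2-SVP, in electronic energy, moves the barrier, counted from the separated molecules, by 0.3 kcal/mol, which counts as about the same. Then we take toluene: going from the gas phase to a conductor-like polarizable continuum model of toluene at B3LYP-D3(BJ)/def2-SVP, in electronic energy, moves the barrier, counted from the separated molecules, by 0.2 kcal/mol, which counts as about the same, and going from the gas phase to the SMD (solvation model based on density) continuum model of toluene at B3LYP-D3(BJ)/def2-SVP, in electronic energy, moves the barrier, counted from the separated molecules, by 0.5 kcal/mol, which counts as about the same.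

Where does the step lead? The step ends on a reaction energy of -37.1 kcal/mol in electronic energy between the minima at the two ends of the path at ωB97M-V/def2-TZVP//B3LYP-D3(BJ)/def2-SVP in the gas phase. Beside it stands a reaction energy of -33.4 kcal/mol in electronic energy between the minima at the two ends of the path at B3LYP-D3(BJ)/def2-SVP in the gas phase. We also have a reaction energy of -43.3 kcal/mol in electronic energy between the separate, relaxed molecules of the two sides at ωB97M-V/def2-TZVP//B3LYP-D3(BJ)/def2-SVP in the gas phase. The blind forecast of -27.0 kcal/mol for the reaction energy in electronic energy between the separate, relaxed molecules of the two sides at ωB97M-V/def2-TZVP//B3LYP-D3(BJ)/def2-SVP in the gas phase was 16.3 kcal/mol too high.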